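`CC[N+:3](=[CH2:6])[O-:8].C/[CH:9]=[CH:5]/C>>CC[N:3]1[CH2:6][C@@H:9](C)[C@H:5](C)[O:8]1`

`CC[N+:3](=[CH2:6])[O-:8].CO/[CH:5]=[CH:9]/C>>CC[N:3]1[CH2:6][C@@H:9](C)[C@H:5](OC)[O:8]1`

Read from left to right, both reactions drawn here are of one class: each is a 1,3-dipolar cycloaddition of a nitrone to an alkene.

Same in both the methyl member and the methoxy member: the left-hand partner is one nitrone, where N3 carries an ethyl group and a formal plus charge, has a double bond to the methylene carbon C6 and a single bond to O8, and O8 holds the formal minus charge. Same too: the alkene has its double bond between C9 and C5, with a methyl group on C9. Two bonds form, C6-C9 and O8-C5. C6-N3 drops to a single bond, and C9-C5 drops to a single bond. No bond is drawn as breaking: N3 and O8 stay joined, and the product has no formal charges. The one changed group sits on C5, directly on an atom of the new bond O8-C5. The methyl member has a methyl group there; the methoxy member has a methoxy group, attached through its own oxygen. Each product is a saturated five-membered ring running N3, C6, C9, C5, O8, with the ethyl group on N3 and a methyl group on C9. The methyl member's product has a methyl group on C5, and the methoxy member's has a methoxy group on C5, giving that carbon two oxygen neighbours.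

No lower barrier is named where the two lie within 1.0 kcal/mol; all barriers here come from one level, B3LYP-D3(BJ)/def2-SVP, in the gas phase; one set of geometries, from B3LYP-D3(BJ)/def2-SVP, serves both kinds of energy, and the harmonic frequencies come from there too; the zero of both barriers is the separated molecules; a zero-point-corrected energy holds the electronic energy and the zero-point energy of the harmonic vibrations.

The barriers in electronic energy are 8.3 kcal/mol for the methyl member and 6.5 kcal/mol for the methoxy member: the methoxy member has the lower one, by 1.8 kcal/mol.

The methyl member's barrier stands at 9.9 kcal/mol and the methoxy member's at 7.6 kcal/mol in the zero-point-corrected energy: the methoxy member has the lower one, by 2.3 kcal/mol.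

The change from electronic energy to the zero-point-corrected energy moves the methyl member's barrier by +1.6 kcal/mol and the methoxy member's by +1.1 kcal/mol; with its sign, as the methoxy member's barrier less the methyl member's, the gap reads -1.8 kcal/mol and then -2.3 kcal/mol: a move of 0.5 kcal/mol.

With 161 pairs of 208 reactions of this class counted, the sizes of the moves have these medians: 1.6 kcal/mol for a barrier, 0.2 kcal/mol for a gap; for eight of ten gaps the move is 0.4 kcal/mol or less; the order that is called in electronic energy, in 97 pairs, stands in the zero-point-corrected energy in 88, is turned round in none and is too close to call in 9; this pair is among those counted.

If a further pair of this class is in question, the estimate of the gap in the zero-point-corrected energy is the gap in electronic energy, to within 0.4 kcal/mol in eight cases of ten; against a gap's 0.2 kcal/mol, a barrier's own median move is 1.6 kcal/mol: twice as much or more; none of these numbers says how accurate the harmonic treatment is.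

For this pair the gap's move is 0.5 kcal/mol: beyond the 0.4 kcal/mol of eight in ten; the order of the two holds, with the methoxy member the lower in electronic energy as in the zero-point-corrected energy.

How often such an estimate holds was counted on some computed cases of the class; for further cases it may hold less often.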